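Every bond stays where it is on both sides of this step, and every stereocentre keeps its sense, with start and end drawn alike: `O=C1[N:4]([C@@H:1]2[C@H:9]([C@@H:10]([C@@H:8]([CH2:3]OC(=O)C)[O:2][C@H:5]2[S:11]CC)[O:6]C(C)=O)[O:7]C(=O)C)C(c2c1cccc2)=O`. You asked what it costs this ring to leave its chair. The moving part is the ring of C5, C1, C9, C10, C8 and O2, with O2 bonded to both C5 and C8. Around it hang an ethylthio group through S11, a phthalimide through N4, acetoxy groups through O7 and O6, and an acetoxymethyl arm through C3. What happens here is a tetrahydropyran ring passing out of its chair. S11 on C5 is equatorial, N4 on C1 is equatorial, O7 on C9 is equatorial, O6 on C10 is equatorial and C3 on C8 is equatorial in the starting chair. The neural network potential OrbMol v2 yielded the geometries and energies. A forecaster looked at the drawing and the motion alone.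

The forecaster saw no axial crowding in the starting chair, judged it a deep minimum, and reasoned that leaving it meant eclipsing ring bonds, mainly around C1-C9 and C9-C10, where heavy neighbours pushed the torsional cost above that of a bare ring. It took the worst contact to be the broad phthalimide on N4, wedged between the ethylthio group on S11 and the acetoxy group on O7, whose gauche relationships were mistakenly thought to tighten as the ring torsions flattened, pressing the imide carbonyls against both neighbours; flattening in fact widens the dihedral between trans-diequatorial groups. It supposed the imide would rotate to relieve this presumed squeeze, though only in part. It also reasoned that the ring oxygen O2 and the long carbon-sulfur bond at C5 softened that end of the ring, concentrating the distortion there and keeping the barrier from climbing far above that of a simple sugar ring. In the twist-boat it charged a cost for substituents turning pseudo-axial, and credited some back if S11 moved toward a pseudo-axial position beside the ring oxygen. It further counted attractive gas-phase contacts between acetate carbonyls and the imide ring folded together, and gave the acetoxymethyl arm at C3 little part, free as it was to reorient. It therefore settled on a barrier of moderate height and a twist-boat well above the chair, somewhat eased by these contacts.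

Now set that forecast beside the calculation. The potential was built to copy ωB97M-V in def2-TZVPD. The two minima are a chair and a twist-boat. The total pucker of the ring is 0.58 Å in the chair, 0.55 Å at the transition state and 0.68 Å in the twist-boat. The measure is gas-phase electronic energy, from the starting minimum. Leaving the chair takes a barrier of 8.8 kcal/mol. The path began from one starting conformer. On the barrier the forecaster offered 10.5 kcal/mol, which is 1.7 kcal/mol too high. The second minimum sits 5.1 kcal/mol above the first. On the end minus the start the forecaster offered 6.0 kcal/mol, which is 0.9 kcal/mol too high. The twist-boat sits behind a barrier of 3.7 kcal/mol for the way back. The other chair lies beyond this step and was not computed.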